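Hydroxyl and methyl on one alkene carbon, methyl and a nitrogen chain on the other: that is the left side of `C/[C:4]([N:6]=[C:7]=N)=[C:1](\C)O>>[H]/N=[C:7]1/[N:6]=[C:4](C)[C:1]1(C)O`. A carbon-carbon bond forms, a carbon-nitrogen single bond becomes a double bond, a carbon-carbon double bond becomes a single bond and a carbon-nitrogen double bond becomes a single bond: this step and the other members of its class, steps that start from one molecule, taken from a public data set and computed anew, share this pattern of bonds. The sorting looks at the changing bonds and at which of them share an atom, at nothing beyond in the molecule; the members hold up to 10 non-hydrogen atoms. The starting molecule, `C/[C:1](O)=[C:4](\C)[N:6]=[C:7]=N`, is an enol: C1 and C4 share the double bond, and C1 is the carbon with the hydroxyl group. The nitrogen chain on C4 is a carbodiimide unit that starts at N6. In that unit C7 stands between two nitrogens, with a double bond to each, and it carries no other group. The outer nitrogen bears one hydrogen. C1 and C7 are linked only through C4 and N6 in the starting molecule. The new bond of the step is C1-C7. C1-C4 drops to a single bond, C4-N6 rises to a double bond, and N6-C7 drops to a single bond. Every atom of the starting molecule reappears in the product, so nothing is lost and one molecule simply becomes its isomer. What is new in the product, `[H]/N=[C:7]1/[N:6]=[C:4](C)[C:1]1(C)O`, is the ring of C1, C4, N6 and C7: C1 is now a saturated carbon bearing the hydroxyl and methyl groups, C4 bears a methyl group and a double bond to N6, N6 links C4 to C7, and C7 bears the outer nitrogen by a double bond outside the ring. The two barriers are taken from the minimum at the reactant end of the path; one level serves throughout, B3LYP-D3(BJ)/def2-SVP in the gas phase, for geometries and harmonic frequencies too; in this class one molecule passes through the saddle point. At absolute zero the vibrations still hold energy, the zero-point energy; its change up to the saddle point corrects the electronic barrier. For this step the calculation gives 56.6 kcal/mol in electronic energy and 54.9 kcal/mol with zero-point energy: its correction is -1.7 kcal/mol. Counted over 190 of the class's steps, the correction has a median of -0.9 kcal/mol; the middle four fifths reach from -1.7 kcal/mol to -0.4 kcal/mol; the step told here lies at the lower end of that range. On a further step of the class take 0.9 kcal/mol off the electronic barrier and keep a margin of 0.8 kcal/mol: that held in at least four of five counted steps. 56.6 kcal/mol less 0.9 kcal/mol leaves 55.7 kcal/mol; computed: 54.9 kcal/mol; the gap, 0.8 kcal/mol, lies inside the margin.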